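The bonds to be made and broken stand in the atom labels of `CC[C:8]#[N+:1][N-:5]C.C[C:7]#[C:3]Br>>CC[c:8]1[n:1][n:5](C)[c:3](Br)[c:7]1C`. As drawn, from left to right, this step is a 1,3-dipolar cycloaddition of a nitrile imine to an alkyne.

What are the two molecules? The nitrile imine `CC[C:8]#[N+:1][N-:5]C` is an open chain of three reacting atoms, C8, N1 and N5. C8 carries an ethyl group and is joined to N1 by a triple bond. N1 bears the formal positive charge. N5 bears the formal negative charge and a methyl group. The alkyne `C[C:7]#[C:3]Br` has a triple bond between C7 and C3. C7 carries a methyl group, and C3 carries a bromine atom.

Which bonds are new? Two bonds form. C8-C7 is a new bond between the carbon with the ethyl group and the alkyne carbon with the methyl group. N5-C3 is a new bond between the nitrogen with the methyl group and the alkyne carbon with the bromine atom. The two ends of the chain, C8 and N5, are thus the atoms that take up the alkyne.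

Does any bond break? None does: every atom joined in the reactants stays joined in the product. In a Kekulé drawing of the product, C8-N1 drops to a double bond, and C7-C3 drops to a double bond. N1-N5 links the same two nitrogens on both sides of the arrow.

What is new in the product? The product `CCc1nn(C)c(Br)c1C` is a pyrazole, a five-membered ring with two neighbouring nitrogens, and it carries no formal charges. The ethyl group, both methyl groups and the bromine atom all stay on the ring atoms that held them.

In this class two molecules meet at the saddle point; level, geometries and harmonic frequencies: B3LYP-D3(BJ)/def2-SVP; ideal gases, 298.15 K, 1 atm each; barriers count from the separated molecules. The Gibbs free energy of activation is the electronic barrier plus the changes in zero-point energy and thermal enthalpy, plus the entropy term, which is minus the temperature times the change in entropy. The barrier goes from 5.7 kcal/mol in electronic energy to 18.0 kcal/mol in free energy: by +12.3 kcal/mol. By itself the entropy term is +11.8 kcal/mol: two molecules that moved freely are one unit at the saddle point, and that motion is now vibration. 108 reactions of the class are counted: their median correction is +12.3 kcal/mol, and four of five run from +11.3 kcal/mol to +13.9 kcal/mol; here it lies inside that range. For a further reaction of the class: its electronic barrier plus 12.3 kcal/mol, margin 1.6 kcal/mol: enough in at least four of five counted reactions. Here: 18.0 kcal/mol by the sum, 18.0 kcal/mol by the calculation: 0.0 kcal/mol apart, inside the margin.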